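Bonds to make and break in `C1CC1/[CH:3]=[S+:5]/[O-:1].CC(=O)[C:2]#[CH:4]>>CC(=O)[C:2]1=[CH:4][O:1][S:5][C@@H:3]1C1CC1`: C3-C2 and O1-C4 are the two that form. C3-S5 drops to a single bond. C2-C4 drops to a double bond. O1-S5 is drawn single on both sides. No atom leaves: both molecules end up whole in the one product.

Left side, going through it slowly. In `[O-:1]/[S+:5]=[CH:3]/C1CC1` the chain runs C3, S5, O1. C3 carries one hydrogen and the cyclopropyl group and is doubly bonded to S5. S5 has the formal plus charge, O1 the formal minus charge. The other molecule, `[CH:4]#[C:2]C(C)=O`, is an alkyne: C4 is the hydrogen-bearing end, and C2 carries the acetyl group.

Now the right side, `CC(=O)[C:2]1=[CH:4][O:1][S:5][C@@H:3]1C1CC1`. Walk round the new ring: C2, C4, O1, S5, C3 and back to C2, five ring atoms. The formal charges are gone. S5 now has two single bonds, to O1 and to C3, and O1 stands between S5 and C4. C2 keeps the acetyl group, C4 keeps its hydrogen, and the cyclopropyl group stays on C3 as a three-membered ring. C3 is a stereocentre in the product: it bears hydrogen, the cyclopropyl group, S5 and C2. Note the pairing as drawn: the carbon end of the chain goes to the acetyl-bearing carbon of the alkyne, and the oxygen end goes to the hydrogen-bearing one.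

All of this happens in one step. At the transition state the reacting atoms C3, S5, O1, C4 and C2 form a ring of five atoms. How high is that saddle point?

Each number in a solvent rests on single points at the gas-phase geometries, in electronic energy at B3LYP-D3(BJ)/def2-SVP, and is set against the gas phase; the barrier is counted from the complex of the two partners; up to 0.5 kcal/mol counts as about the same. The calculation gives this step a barrier of 13.9 kcal/mol in the gas phase. In the conductor-like model acetonitrile lowers the barrier by 1.2 kcal/mol and toluene lowers it by 0.6 kcal/mol. In SMD acetonitrile lowers the barrier by 1.2 kcal/mol and toluene lowers it by 0.3 kcal/mol: the second counts as about the same as in the gas phase. For each solvent the two continuum models, the conductor-like one and SMD, give barriers within 0.5 kcal/mol of each other. Charges are IAO charges. The labelled atoms are C3, S5 and O1 of the chain and C2 and C4 of the alkyne: at them C3-C2 and O1-C4 form, C3-S5 drops to a single bond and C2-C4 drops to a double bond. The labelled atoms bear 0.49 e less charge, whatever its sign, at the transition state than at the reactant end of the path. Take 100 steps computed alike whose labelled atoms bear over 0.10 e less charge, signs aside, at the transition state: acetonitrile in the conductor-like model lowers the barrier in 31 of them, leaves it about the same in 36 and raises it in 33; this step is among the 31 with the lower barrier; in SMD acetonitrile lowers this step's barrier. A basis as small as def2-SVP describes oxidised sulfur poorly. B3LYP-D3(BJ)/def2-SVP puts this step's gas-phase barrier too low: on the same geometries ωB97M-V/def2-TZVP gives 21.7 kcal/mol.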